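`C[N+:5](=[CH2:8])[C-:3](C(F)(F)F)[C:1](C1OCCO1)=[O:9]`

The bonds that have to be made and broken lie among C1, C3, N5, C8 and O9 in this reaction: `C[N+:5](=[CH2:8])[C-:3](C(F)(F)F)[C:1](C1OCCO1)=[O:9]>>C[N:5]1[CH2:8][O:9][C:1](C2OCCO2)=[C:3]1C(F)(F)F`. The step drawn here, read from left to right, is a ring closure of an acyl azomethine ylide to a 4-oxazoline. The left side is one molecule, neutral overall, whose drawing carries two formal charges: the positive charge stands on N5 and the negative charge on C3. N5 is joined to the methylene end C8 by a double bond, and C1 is a ketone carbon, double-bonded to O9. The right side is again one molecule, and its drawing carries no formal charge. It holds a new five-membered ring made up of N5, C8, O9, C1 and C3. The bond that has to be made is C8-O9, a single bond between the methylene end and the oxygen of the ketone. No pair of atoms bonded on the left is parted on the right, which leaves no bond to break outright. The drawing changes bond orders between atoms that are already joined. N5-C8 drops to a single bond. C1-O9 drops to a single bond as well. C3-C1 rises to a double bond, and this double bond lies in the new ring. C8 now stands between N5 and O9, with its two hydrogens. At the reacting atoms, C3 bears a trifluoromethyl group, N5 a methyl group, and C1 a dioxolane ring, attached through the ring carbon that lies between its two oxygens. Everything here is at B3LYP-D3(BJ)/def2-SVP in the gas phase, the geometries and harmonic frequencies too; throughout this class one molecule becomes another; for both reaction energies the reactant side's energy is taken off the product side's: a difference between the reactant and the product, each at its lowest located minimum; each species counts as an ideal gas at 1 atm, 298.15 K; what is called the entropy term is minus the temperature times the change of entropy: plus where entropy is lost, minus where it is gained. The electronic reaction energy of this step, -9.5 kcal/mol, becomes -8.4 kcal/mol in free energy: the correction amounts to +1.1 kcal/mol. By itself the entropy term is +0.5 kcal/mol: no molecule is gained or lost, so almost none of the free motion becomes vibration, or vibration free motion; the remaining +0.6 kcal/mol of the correction comes from zero-point energy and thermal enthalpy. For the 17,607 computed steps of whatever class in which one molecule becomes another, the largest with 26 non-hydrogen atoms, the correction has a median of +0.1 kcal/mol, and four in five lie between -1.6 kcal/mol and +3.1 kcal/mol; where no class is known, the rule by the count of molecules adds nothing to the electronic reaction energy; keep a margin of 3.0 kcal/mol. In this one class 55 steps are counted: median correction +1.3 kcal/mol, four fifths of them between +0.8 kcal/mol and +1.8 kcal/mol; the step told here stands inside that range. The class's rule gives a further step's reaction energy in free energy as its electronic reaction energy plus 1.3 kcal/mol, and its margin is 0.5 kcal/mol, which is that range's greatest distance from the median and holds at least four in five of the counted corrections; the margins told here describe the correction's spread, not the reaction energy's accuracy. This step by the count of molecules: -9.5 kcal/mol unchanged, against -8.4 kcal/mol from the calculation, a gap of 1.1 kcal/mol, inside the count's margin of 3.0 kcal/mol. With the class known, -9.5 kcal/mol plus 1.3 kcal/mol comes to -8.2 kcal/mol, which leaves 0.2 kcal/mol to the computed -8.4 kcal/mol, inside the class's margin of 0.5 kcal/mol; here the class's rule comes nearer.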